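`COC(OC)/[N:7]=[C:8](\C)[O:2][C:1](C)=O>>COC(OC)[N:7]([C:8](C)=[O:2])[C:1](C)=O`

`COC/[N:7]=[C:8](\C)[O:2][C:1](C)=O>>COC[N:7]([C:8](C)=[O:2])[C:1](C)=O`

Taken from left to right as drawn, the one reaction is a Mumm rearrangement and so is the other.

Same in both the dimethoxymethyl member and the methoxymethyl member: the four labelled atoms N7, C8, O2 and C1. On the left-hand side of each, N7 is double-bonded to C8, C8 carries a methyl group and O2, and O2 is bonded to C1, the carbon of an acetyl group. On the right-hand side, N7 has three single bonds and carries two acetyl groups, one built on C8 with O2 as its carbonyl oxygen, the other built on C1. New on the right in both: the N7-C1 bond forms. Gone from the left: the O2-C1 bond breaks. Also as drawn, C8-N7 drops to a single bond and C8-O2 rises to a double bond. Now the one thing that differs, the group on N7. The dimethoxymethyl member has a carbon there with two methoxy groups and one hydrogen; the methoxymethyl member has a carbon with one methoxy group and two hydrogens. On both sides of each reaction, that carbon sits directly on N7, an atom whose bonds change, and the methoxy groups are further off, on that carbon.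

Structures are not part of the comparison: reactants and products are those optimised at B3LYP-D3(BJ)/def2-SVP for both levels; what is compared throughout is the electronic reaction energy in the gas phase; two reaction energies within 1.0 kcal/mol of each other are too close to call; otherwise the more negative one is named as the lower; right-hand side less left-hand side, taken between the reactant and the product, each at its lowest located minimum: that is either member's reaction energy.

At B3LYP-D3(BJ)/def2-SVP the dimethoxymethyl member shows a reaction energy of -18.5 kcal/mol, the methoxymethyl member one of -20.4 kcal/mol; the two differ by 1.9 kcal/mol, with the methoxymethyl member the lower.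

The dimethoxymethyl member has a reaction energy of -15.3 kcal/mol at B3LYP-D3(BJ)/def2-TZVP, the methoxymethyl member one of -17.9 kcal/mol; the methoxymethyl member's reaction energy is the lower of the two, by 2.6 kcal/mol.

Subtracting the dimethoxymethyl member's reaction energy from the methoxymethyl member's gives the energy of a formal exchange: the methoxymethyl member's reaction forwards, the dimethoxymethyl member's backwards.

The step from B3LYP-D3(BJ)/def2-SVP to B3LYP-D3(BJ)/def2-TZVP changes the reaction energy of the dimethoxymethyl member by +3.2 kcal/mol and that of the methoxymethyl member by +2.5 kcal/mol: the difference goes from -1.9 kcal/mol to -2.6 kcal/mol, a change of 0.7 kcal/mol.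

From 109 reactions of this class 136 pairs were formed and counted: a reaction energy shifts by 1.8 kcal/mol in the median, a difference by 0.4 kcal/mol (sizes only); eight in ten differences change by 0.9 kcal/mol at most; a lower member is named at B3LYP-D3(BJ)/def2-SVP in 96 pairs; at B3LYP-D3(BJ)/def2-TZVP that member stays lower in 92, gives way in none, and the call is too close in 4; this pair is part of that count.

For one more pair from the class, no correction is applied: the difference at B3LYP-D3(BJ)/def2-SVP is taken over at B3LYP-D3(BJ)/def2-TZVP, and eight times out of ten that misses by 0.9 kcal/mol or less; the ranking is kept in 92 of 96 ranked pairs; the 0.4 kcal/mol of a difference compares with 1.8 kcal/mol for a reaction energy on its own: at least double; whether either level is right in itself, these counts do not say.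

For this pair the rule is off by 0.7 kcal/mol, a miss within the 0.9 kcal/mol that covers eight pairs in ten; and the methoxymethyl member keeps the lower reaction energy from B3LYP-D3(BJ)/def2-SVP to B3LYP-D3(BJ)/def2-TZVP.

How often such an estimate holds was counted on some computed cases of the class; for further cases it may hold less often.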